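The (methoxycarbonyl)methyl member: `COC(=O)CC[CH2:3][c:1]1[n:4][o:9][c:6](=O)[o:2]1>>COC(=O)CC[CH2:3][N:4]=[C:1]=[O:2].O=[C:6]=[O:9]`

The cyclobutyl member: `O=[c:6]1[o:9][n:4][c:1]([CH2:3]CC2CCC2)[o:2]1>>O=[C:6]=[O:9].C1CC(C[CH2:3][N:4]=[C:1]=[O:2])C1`

Taken from left to right as drawn, each of the two reactions is a loss of carbon dioxide from a dioxazolone to an isocyanate (the Lossen type).

One group is swapped between these two drawings: the (methoxycarbonyl)methyl member carries a (methoxycarbonyl)methyl group where the cyclobutyl member carries a cyclobutyl group. On the left-hand side of each reaction stands a single molecule, a five-membered dioxazolone ring with a side chain. On the right-hand side stand two molecules, an isocyanate and carbon dioxide. The ring atoms are C1, N4, O9, C6 and O2, and the chain is attached to C1 through C3. For both reactions, the bond changes are the same. C3-N4 forms, and it is the one new bond between atoms that were unbonded on the left. C3-C1 breaks, N4-O9 breaks and C6-O2 breaks. C1-O2 rises to a double bond in the isocyanate, and O9-C6 rises to a double bond in carbon dioxide. On the right, N4, C1 and O2 belong to the isocyanate, and C6 and O9 belong to carbon dioxide. The changed group is bonded to neither a ring atom nor C3. On both sides it stands on the unlabelled methylene carbon attached to C3, with that one carbon between the group and the atoms whose bonds change.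

Reactants and products keep the structures optimised at B3LYP-D3(BJ)/def2-SVP, at whichever level their energy is computed; one definition serves both members: right-hand side less left-hand side, taken between the separate, relaxed molecules of the two sides; neither the kind of energy nor the medium changes: each number is an electronic reaction energy in the gas phase; reaction energies are ranked with their signs, the more negative being the lower, and not ranked at 1.0 kcal/mol or less apart.

The (methoxycarbonyl)methyl member has a reaction energy of -41.2 kcal/mol at B3LYP/def2-SVP, the cyclobutyl member one of -42.3 kcal/mol; the two differ by 1.1 kcal/mol, with the cyclobutyl member the lower.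

At B3LYP-D3(BJ)/def2-SVP the (methoxycarbonyl)methyl member shows a reaction energy of -37.1 kcal/mol, the cyclobutyl member one of -38.1 kcal/mol; neither is named as the lower, since 1.0 kcal/mol is too close to call.

Run the cyclobutyl member's reaction forwards and the (methoxycarbonyl)methyl member's backwards, on paper: the energy of that exchange is the cyclobutyl member's reaction energy less the (methoxycarbonyl)methyl member's.

On going from B3LYP/def2-SVP to B3LYP-D3(BJ)/def2-SVP the reaction energy of the (methoxycarbonyl)methyl member shifts by +4.1 kcal/mol, the one of the cyclobutyl member by +4.2 kcal/mol; that takes the difference from -1.1 kcal/mol to -1.0 kcal/mol: a change of 0.1 kcal/mol.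

Within the class (269 counted pairs from 190 reactions), signs aside, the median is 3.5 kcal/mol for a reaction energy's shift and 0.1 kcal/mol for a difference's change, and 0.3 kcal/mol bounds the change in eight pairs out of ten; for the 106 pairs that can be ranked at B3LYP/def2-SVP, the ranking at B3LYP-D3(BJ)/def2-SVP is the same in 96, reversed in none and too close to call in 10; this pair was itself counted for the class.

If a pair is a new one of this class, the difference at B3LYP/def2-SVP is kept as the estimate at B3LYP-D3(BJ)/def2-SVP, with 0.3 kcal/mol either way covering eight cases out of ten; the lower member stays the lower in 96 of 106 pairs that can be ranked; for a single reaction energy the median shift is 3.5 kcal/mol: at least twice a difference's 0.1 kcal/mol; the counts compare one setting with the other and give no verdict on either level.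

In this pair the difference changes by 0.1 kcal/mol, within the rule's 0.3 kcal/mol; at B3LYP/def2-SVP the lower reaction energy belongs to the cyclobutyl member; at B3LYP-D3(BJ)/def2-SVP the call is too close.

How often such an estimate holds was counted on some computed cases of the class; for further cases it may hold less often.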